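On seeing `c1ccc(OC)c(Cc2cn(c3cccc(Cl)c23)[C@@H]2OC[C@H]([C@@H]([C@H]2O)O)[OH:2])c1.N1(c2cc[n+:9]([C:6](C(C)C)=O)cc2)CCCC1.CC(C)[C:1]([O-:3])=O>>C1[C@@H]([O:2][C:6](C(C)C)=O)[C@H](O)[C@@H](O)[C@H](n2cc(Cc3ccccc3OC)c3c2cccc3Cl)O1.C(C)([C:1]([OH:3])=O)C.c1(cc[n:9]cc1)N1CCCC1`, the forecaster thought that the hydroxyl oxygen O2 would attack the carbonyl carbon C6. The forecaster was given the structures, the bonds that change, the method and what was asked, and no number. The step is an acyl transfer from an acyl pyridinium ion to an alcohol, with a carboxylate taking the proton. As drawn, C6 is bonded to the ring nitrogen N9 of the cation, and O2 belongs to one of three hydroxyl groups on the six-membered oxygen-containing ring of the substrate. The isobutyrate carries its formal negative charge on O3.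

The forecaster pictured the reactants in the gas phase as a tight ion pair. It expected the isobutyrate to bind the hydroxyl and to take up H2 on O3 as a general base. The forecaster reasoned that the cationic acyl group would pull electron density from O2, so that the proton could shift with little penalty. The forecaster judged that the pyrrolidino donor would make C6 somewhat less electrophilic and would raise the barrier a little. The isobutyryl branch next to C6 should add a modest cost, and the neighbouring substituents of the hydroxyl should add another. The forecaster concluded that electrostatic preorganisation would keep the barrier down. For the transition state, the forecaster expected H2 to lie largely on O3 because an alkoxide-like oxygen should become a good nucleophile only after substantial deprotonation. H2-O3 should be only slightly longer than a normal hydroxyl bond. The forecaster reasoned that O2-C6 would be partly formed but long, with C6 pyramidalising.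

The origin of both geometries and energies is OrbMol v2, a neural network potential. The potential stands in for ωB97M-V/def2-TZVPD. A small network taught on like steps at the potential's target DFT level adjusted the electronic energies and left the geometries unchanged. Gas-phase electronic energy is meant, counted from the starting minimum; at the start of the path the molecules form one complex. The reactants face an activation barrier of 16.0 kcal/mol. The blind forecast of 13.0 kcal/mol for the barrier turned out 3.0 kcal/mol too low. The step has a reaction energy that comes to -17.2 kcal/mol between the minima at either end, the products lying together as one complex. Only one starting arrangement and conformer of the partners was followed.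

In the reactants, the two bonds that must break show C6-N9 measuring 1.45 Å at the reactant end of the path and O2-H2 measuring 1.00 Å at the reactant end of the path. At the saddle point they show C6-N9 measuring 1.52 Å in the transition state and O2-H2 measuring 1.17 Å at the transition state. Bond orders are Wiberg values, by GFN2-xTB. For these two bonds the transition state has a bond order of 0.84 for C6-N9 in the transition structure and a bond order of 0.44 for O2-H2. For the two forming bonds it has a bond order of 0.36 for O2-C6 and a bond order of 0.38 for H2-O3. The bond C1-O3 of the isobutyrate stands at a bond order of 1.33 for C1-O3.

The products show an O2-C6 length of 1.36 Å at the path's end, and the saddle point shows an O2-C6 distance of 1.89 Å in the transition structure. The forecast of 1.75 Å for O2-C6 proved 0.14 Å too short. The proton's new bond appears in the products with H2-O3 at 0.97 Å at the path's product end, and the saddle point has H2-O3 at 1.24 Å at the transition state. The forecast of 1.15 Å for H2-O3 was 0.09 Å too short. The guess that H2 would lie largely on O3 did not hold, as the proton is still slightly closer to O2 at this saddle point. Electronic energies contain no zero-point energy, while a hydrogen moves in this step. At the end of this path the pyridine has left the carbon; a shallow tetrahedral adduct on the way is not ruled out at the reference level.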